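Start at the reactant end of the path, with the two molecules as drawn on the left of this reaction: `Fc1cccc([N:8]=[N+:5]=[N-:1])c1.C[C:7](C)=[CH:6][N+](=O)[O-]>>C[C:7]1(C)[N:8](c2cccc(F)c2)[N:5]=[N:1][C@H:6]1[N+](=O)[O-]`. The left-hand molecule is a benzene ring with a fluorine on it and, meta to the fluorine, a chain of three nitrogen atoms. N8 is the nitrogen on the ring, N5 is the middle one with the formal plus charge, and N1 is the far end with the formal minus charge. The right-hand molecule is small: a carbon-carbon double bond, C7 to C6, with two methyl groups on C7 and with one hydrogen and the nitro group on C6.

As drawn, from left to right, this step is a 1,3-dipolar cycloaddition of an azide to an alkene.

Reading across the arrow, two bonds form: N8-C7 and N1-C6. Each end of the nitrogen chain is tied to one end of the double bond, and C7-C6 drops to a single bond, as does N8-N5. The product has a five-membered ring built from three nitrogen atoms and two carbon atoms. The fluorinated ring stays on N8, the two methyl groups stay on C7, and the nitro group stays on C6.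

Anyone planning this step has three things open: where the transition state lies, how high the barrier stands, and whether the two new bonds change together or one after the other.

The level is B3LYP-D3(BJ)/def2-SVP in the gas phase, the energies are given in electronic energy and a barrier is counted from the complex of the two partners, unless something else is named. Throughout, the bond orders are of Wiberg's kind, in the IAO basis and the charges are IAO charges. In the calculation, the path has a single stage.

Where does the transition state lie? The transition state lies at 44% of the stretch of the path in which the bonds change. And how high does the path climb from the complex? The calculation puts the top at a 23.6 kcal/mol barrier at B3LYP-D3(BJ)/def2-SVP in the gas phase, in electronic energy, above the complex of the two partners. Beside it stands a 26.4 kcal/mol barrier at ωB97M-V/def2-TZVP//B3LYP-D3(BJ)/def2-SVP in the gas phase, in electronic energy, above the complex of the two partners.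

How far have N8-C7 and N1-C6 come at that top? The two forming bonds have made 37% of their change in bond order at the transition state, on average: by that measure (under 40% early, over 60% late) it is early; where it lies on the way, in per cent of the stretch, is another measure. Which of the two has come further there? N8-C7 and N1-C6 are about equally far along at the transition state.

Do the two bonds keep that pace over the whole stretch, or does one run off from the other? Along the path N1-C6 and N8-C7 change together. Bond by bond, N8-C7 has made half of its change by 54% of the stretch of the path in which the bonds change, and N1-C6 has made half of its change by 54% of that stretch.

Take N8-C7 and N1-C6 as the two gauges to read along the way: at 51% of the stretch of the path in which the bonds change, the electronic energy at B3LYP-D3(BJ)/def2-SVP in the gas phase is 23.1 kcal/mol above the complex of the two partners, with N8-C7 at 2.05 Å (bond order 0.42), N1-C6 at 2.04 Å (0.46). Then the same pair of bonds, N8-C7 and N1-C6, once more: at 96% of that stretch the energy is -3.2 kcal/mol, with N8-C7 at 1.61 Å (bond order 0.85), N1-C6 at 1.54 Å (0.95). The path goes on beyond the point at 96% of that stretch: the energy there is still 9.2 kcal/mol above the minimum at the product end of the path. The calculation finds a -12.4 kcal/mol reaction energy at B3LYP-D3(BJ)/def2-SVP in the gas phase, in electronic energy, between the minima at the two ends of the path.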